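`COC/[CH:3]=[CH:2]/[C:8](C)(C)[S:5][C:1]#[N:9]`

The ring in which the bonds change holds six atoms, C3, C2, C8, S5, C1 and N9, in the reaction `COC/[CH:3]=[CH:2]/[C:8](C)(C)[S:5][C:1]#[N:9]>>COC[C@H:3]([CH:2]=[C:8](C)C)[N:9]=[C:1]=[S:5]`. As drawn, from left to right, this step is a [3,3]-sigmatropic rearrangement of an allylic cyanate or thiocyanate to an isocyanate or isothiocyanate. In the reactant, S5 links C8, which carries two methyl groups, to C1, the carbon of the cyano group, whose nitrogen is N9. C2 and C3 share the double bond, and C3 bears the methoxymethyl group. Reading the two sides of the arrow, N9-C3 forms and S5-C8 breaks. C1-S5 rises to a double bond, and the triple bond N9-C1 becomes a double bond. C2-C3 drops to a single bond, and C8-C2 rises to a double bond. How high is the barrier to this reorganisation? Does it stay one number across the kinds of energy, and from which point is it counted? Where does the step lead?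

Unless something else is named, barriers are counted from the reactant at its lowest located minimum and given in electronic energy, in the gas phase, at ωB97M-V/def2-TZVP//B3LYP-D3(BJ)/def2-SVP. On this footing the calculation gives a barrier of 21.8 kcal/mol at ωB97M-V/def2-TZVP//B3LYP-D3(BJ)/def2-SVP in the gas phase, in electronic energy, above the reactant at its lowest located minimum. What becomes of that number when the bare electronic energy gives way to the other kinds of energy? Zero-point energy enters with a barrier of 21.3 kcal/mol at ωB97M-V/def2-TZVP//B3LYP-D3(BJ)/def2-SVP in the gas phase, in electronic energy with zero-point energy, above the reactant at its lowest located minimum. Enthalpy comes next, with a barrier of 21.0 kcal/mol at ωB97M-V/def2-TZVP//B3LYP-D3(BJ)/def2-SVP in the gas phase, in enthalpy, above the reactant at its lowest located minimum.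

The free energy of activation is the free-energy difference between the transition state and the starting reactant, the quantity that enters a rate constant through its exponential. For this rearrangement the computed value is a barrier of 22.0 kcal/mol at ωB97M-V/def2-TZVP//B3LYP-D3(BJ)/def2-SVP in the gas phase, in free energy (harmonic, 1 atm), above the reactant at its lowest located minimum. At the geometry level itself, the barrier, counted from the reactant at its lowest located minimum, moves by 0.2 kcal/mol when free energy (harmonic, 1 atm) takes the place of electronic energy at B3LYP-D3(BJ)/def2-SVP in the gas phase: the two values count as about the same. The treatment of the low modes enters with a barrier of 21.5 kcal/mol at ωB97M-V/def2-TZVP//B3LYP-D3(BJ)/def2-SVP in the gas phase, in free energy (low modes after Grimme, 1 atm), above the reactant at its lowest located minimum. The standard state enters with a barrier of 22.0 kcal/mol at ωB97M-V/def2-TZVP//B3LYP-D3(BJ)/def2-SVP in the gas phase, in free energy (harmonic, 1 M), above the reactant at its lowest located minimum, and beside it stands a barrier of 21.5 kcal/mol at ωB97M-V/def2-TZVP//B3LYP-D3(BJ)/def2-SVP in the gas phase, in free energy (low modes after Grimme, 1 M), above the reactant at its lowest located minimum.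

From where else can the count begin? One molecule rearranges here, and the path itself begins in a minimum of that molecule. Taken as the zero, that point yields a barrier of 21.8 kcal/mol at ωB97M-V/def2-TZVP//B3LYP-D3(BJ)/def2-SVP in the gas phase, in electronic energy, above the minimum at the reactant end of the path.

The path ends at `COC[C@H:3]([CH:2]=[C:8](C)C)[N:9]=[C:1]=[S:5]`, where C3 carries the nitrogen of the isothiocyanate group. The step has a reaction energy of -11.2 kcal/mol at B3LYP-D3(BJ)/def2-SVP in the gas phase, in electronic energy, between the minima at the two ends of the path. It also has a reaction energy of -3.3 kcal/mol at ωB97M-V/def2-TZVP//B3LYP-D3(BJ)/def2-SVP in the gas phase, in electronic energy, between the minima at the two ends of the path.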